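When one group on the aldehyde carbon is exchanged, what at the transition state goes with the barrier? The reaction is `CC[c:1]1o[cH:5][cH:4][cH:9]1.C1COC([CH:2]=[O:6])O1>>CC[C@@:1]12O[C@@H:5]([CH:4]=[CH:9]1)[C@H:2](C1OCCO1)[O:6]2`. The furan `CC[c:1]1[cH:9][cH:4][cH:5]o1` carries an ethyl group on C1 and a hydrogen on C5, and the aldehyde `[O:6]=[CH:2]C1OCCO1` brings its carbonyl unit, C2 and O6. Two bonds form, C5-C2 and C1-O6. In the product as drawn, C4-C9 rises to a double bond, C5-C4 and C9-C1 drop to single bonds, and C2-O6 drops to a single bond. The second reaction is the same in every atom except the group on C2: there the aldehyde is `[O:6]=[CH:2]c1ccccc1Cl`. The 1,3-dioxolan-2-yl group stands on C2 in one member and the 2-chlorophenyl group in the other. That position is an atom that gains a bond, in C5-C2, and it lies next to O6, the atom that gains the other, in C1-O6.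

How high is the barrier in each member? Does the exchange show at C5-C2 alone, or at C1-O6 as well? How evenly do the two bonds form, and where does the step end?

For the energies, energies are given in electronic energy at ωB97M-V/def2-TZVP//B3LYP-D3(BJ)/def2-SVP in the gas phase and a barrier is counted from the separated molecules, unless something else is named. The members are compared by their exo transition states, and the endo ones are left out. In the calculation, going from the 2-chlorophenyl member to the 1,3-dioxolan-2-yl member lowers the barrier in electronic energy above the separated molecules at ωB97M-V/def2-TZVP//B3LYP-D3(BJ)/def2-SVP in the gas phase by 2.8 kcal/mol, from 19.4 kcal/mol to 16.6 kcal/mol.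

Now the two transition states. The group stands on C2. The next bond to ask about is C5-C2. In the optimised structures, C5-C2 at the transition state of the 2-chlorophenyl member, 1.88 Å, is longer than that bond at the transition state of the 1,3-dioxolan-2-yl member, 1.84 Å. O6 is the neighbour of C2, and the bond to ask about then is C1-O6. In those same structures, C1-O6 at the transition state of the 1,3-dioxolan-2-yl member, 2.08 Å, is longer than that bond at the transition state of the 2-chlorophenyl member, 1.98 Å.

How far have the forming bonds come at these points? Here the bond orders are of Wiberg's kind, in the IAO basis, at B3LYP-D3(BJ)/def2-SVP. Across the pair, the mean share of their change in bond order that the two forming bonds have made at the transition state of the 2-chlorophenyl member, 53%, and that at the transition state of the 1,3-dioxolan-2-yl member, 50%, are about the same. Within one member, at the transition state of the 1,3-dioxolan-2-yl member, C1-O6 is less advanced than C5-C2. How evenly do the two bonds change? By the calculation's measure, the synchronicity at the transition state of the 2-chlorophenyl member, 0.80, is larger than that at the transition state of the 1,3-dioxolan-2-yl member, 0.71. Where on the path does each saddle point stand? On the computed paths, the transition state is central in both members. And where does the step end? For the products, the reaction energy in electronic energy between the separate, relaxed molecules of the two sides at ωB97M-V/def2-TZVP//B3LYP-D3(BJ)/def2-SVP in the gas phase for the 1,3-dioxolan-2-yl member, -5.3 kcal/mol, is lower than that for the 2-chlorophenyl member, -1.3 kcal/mol.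

Does the C1-O6 distance at the transition state go along with the barrier?

In this pair the lower barrier in electronic energy above the separated molecules at ωB97M-V/def2-TZVP//B3LYP-D3(BJ)/def2-SVP in the gas phase goes with the longer C1-O6 distance at the transition state.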